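`FC(F)(F)/[N:3]=[CH:4]/[O:8][c:2]1ccccc1>>FC(F)(F)[N:3]([CH:4]=[O:8])[c:2]1ccccc1`

`Fc1ccccc1/[N:3]=[CH:4]/[O:8][c:2]1ccccc1>>Fc1ccccc1[N:3]([CH:4]=[O:8])[c:2]1ccccc1`

The pair shown is made of two reactions of a single class: from left to right as drawn, a Chapman rearrangement each time.

In the trifluoromethyl member and the 2-fluorophenyl member alike, the left-hand side is built on one chain of atoms: a phenyl ring bonded through its carbon C2 to O8, O8 bonded to C4 by a single bond, and C4, which carries one hydrogen, bonded to N3 by a double bond. On the right-hand side of each member, N3 bears three substituents, among them the phenyl ring through C2, and O8 is a terminal oxygen bonded to C4 alone. The bond changes are the same in both reactions. C2-N3 forms, a bond absent from the left-hand side. C2-O8 breaks. O8-C4 rises to a double bond, and C4-N3 drops to a single bond. The one group changed from member to member is the substituent on N3. In the trifluoromethyl member it is a trifluoromethyl group, whose carbon, bearing three fluorine atoms, is bonded directly to N3. In the 2-fluorophenyl member it is a benzene ring bonded to N3 through one ring carbon, with a fluorine atom on the neighbouring ring carbon. On both sides of each reaction, this group sits on N3, an atom whose bonds change.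

The four reaction energies are electronic energies, computed for the gas phase; one definition serves both members: right-hand side less left-hand side, taken between the reactant and the product, each at its lowest located minimum; lower means further towards the negative; at 1.0 kcal/mol or less apart, two reaction energies are too close to call; reactants and products keep the structures optimised at B3LYP-D3(BJ)/def2-SVP, at whichever level their energy is computed.

The reaction energies at B3LYP-D3(BJ)/def2-SVP are -13.4 kcal/mol (the trifluoromethyl member) and -17.3 kcal/mol (the 2-fluorophenyl member), so that the 2-fluorophenyl member lies 3.9 kcal/mol lower.

For the reaction energy at ωB97M-V/def2-TZVP the calculation returns -11.3 kcal/mol for the trifluoromethyl member and -16.6 kcal/mol for the 2-fluorophenyl member; the 2-fluorophenyl member's reaction energy is the lower of the two, by 5.3 kcal/mol.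

The difference, the 2-fluorophenyl member's reaction energy less the trifluoromethyl member's, is itself a reaction energy: that of a formal exchange, the 2-fluorophenyl member's reaction run forwards and the trifluoromethyl member's run backwards.

The shifts from B3LYP-D3(BJ)/def2-SVP to ωB97M-V/def2-TZVP are +2.1 kcal/mol (the trifluoromethyl member) and +0.7 kcal/mol (the 2-fluorophenyl member): the difference goes from -3.9 kcal/mol to -5.3 kcal/mol, a change of 1.4 kcal/mol.

For this class the count runs over 178 pairs, which draw on 132 reactions: this change of level shifts a reaction energy by 1.3 kcal/mol and the difference within a pair by 0.5 kcal/mol, median sizes; in eight pairs out of ten the difference changes by at most 0.9 kcal/mol; ranking is possible at B3LYP-D3(BJ)/def2-SVP for 67 pairs: at ωB97M-V/def2-TZVP the ranking comes out the same in 48, opposite in none, too close to call in 19; that count includes this pair.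

On a further pair from this class, the difference at ωB97M-V/def2-TZVP can be put equal to the one at B3LYP-D3(BJ)/def2-SVP, a rule that is off by 0.9 kcal/mol or less eight times out of ten; of the 67 ranked pairs the ranking survives in 48; one reaction energy alone shifts by 1.3 kcal/mol in the median, at least double the 0.5 kcal/mol of a difference; the accuracy of either level is not what these counts test.

Carried over unchanged, this pair's difference would be off by 1.4 kcal/mol, outside the 0.9 kcal/mol allowed; the ranking is the same both times: the 2-fluorophenyl member lies lower at B3LYP-D3(BJ)/def2-SVP and at ωB97M-V/def2-TZVP.

How often such an estimate holds was counted on some computed cases of the class; for further cases it may hold less often.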